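`C/[CH:3]=[CH:4]/[CH:5]=[CH2:2].C[C:1]#[C:6]C#N>>C[C@@H:3]1[CH:4]=[CH:5][CH2:2][C:1](C)=[C:6]1C#N`

`CS/[CH:3]=[CH:4]/[CH:5]=[CH2:2].C[C:1]#[C:6]C#N>>CS[C@@H:3]1[CH:4]=[CH:5][CH2:2][C:1](C)=[C:6]1C#N`

As drawn, from left to right, either reaction is a Diels-Alder reaction with an alkyne as the dienophile.

The single change between the two structures is the group on C3: the methyl member carries a methyl group there, and the methylthio member carries a methylthio group, attached to C3 through its sulfur. The rest of the two drawings is the same. Each diene is an open chain of four carbons with double bonds at C4-C3 and C2-C5, and C2 is a bare methylene end. The partner in both reactions is an alkyne: C1 bears a methyl group, C6 bears a cyano group, and C1-C6 is the triple bond. Two new bonds form, C2-C1 and C3-C6, and no bond breaks. C4-C3 and C2-C5 each drop to a single bond, C5-C4 rises to a double bond, and C1-C6 drops to a double bond. The changed group sits directly on C3, an atom that gains a bond. Each product is a six-membered carbon ring with double bonds at C5-C4 and C1-C6. In that ring, C3 is a stereocentre holding the changed group and one hydrogen, C2 is a ring methylene, C1 keeps its methyl group and C6 keeps its cyano group.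

Which barrier is the lower is said only for gaps over 1.0 kcal/mol; the level B3LYP-D3(BJ)/def2-SVP and the gas phase apply to every barrier here; either member's barrier starts from the separated molecules; both kinds of energy are computed on one set of geometries, optimised at B3LYP-D3(BJ)/def2-SVP, with the harmonic frequencies from there; for the free energies every molecule counts as an ideal gas at 1 atm and 298.15 K; two freely moving molecules have become one body at the saddle point, which trades translation and rotation for vibration, and the free energy counts this trade where the electronic energy does not.

In electronic energy, the methyl member has a barrier of 14.8 kcal/mol and the methylthio member one of 12.3 kcal/mol: the methylthio member has the lower barrier, by 2.5 kcal/mol.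

For the methyl member the barrier in free energy is 28.5 kcal/mol, for the methylthio member it is 27.1 kcal/mol: the methylthio member has the lower barrier, by 1.4 kcal/mol.

From electronic energy to free energy the methyl member's barrier moves by +13.7 kcal/mol and the methylthio member's by +14.8 kcal/mol; the gap between the two, counted as the methylthio member's barrier less the methyl member's, changes from -2.5 kcal/mol to -1.4 kcal/mol, by 1.1 kcal/mol.

Across 215 counted pairs of 239 reactions in this class, a single barrier moves by a median of 12.5 kcal/mol, the gap of a pair by a median of 0.4 kcal/mol, signs left aside; eight of ten gaps stay within 0.7 kcal/mol; where the gap is called in electronic energy, in 138 pairs, the order holds in free energy in 126, turns in none and is too close to call in 12; this pair is one of those counted.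

As for a further pair of this class, take the gap in electronic energy as the estimate of the gap in free energy, usually to within 0.7 kcal/mol; a single barrier is another matter: its median move, 12.5 kcal/mol, is at least twice the gap's, 0.4 kcal/mol; how true the harmonic treatment is lies outside these numbers.

With 1.1 kcal/mol, the move of this pair's gap lies beyond the allowance of 0.7 kcal/mol; the methylthio member has the lower barrier in electronic energy and in free energy alike: the order holds.

How often such an estimate holds was counted on some computed cases of the class; for further cases it may hold less often.

With the geometries unchanged, a better level, ωB97M-V/def2-TZVP, gives electronic barriers of 22.1 kcal/mol for the methyl member and 20.7 kcal/mol for the methylthio member. In free energy, by the same corrections as above, they become 35.8 kcal/mol for the methyl member and 35.5 kcal/mol for the methylthio member, so there the two barriers are too close to rank.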